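The reacting atoms of `C[S@:6](=[O:9])[CH2:4][CH2:5]c1cccc(F)c1>>C[S:6][OH:9].Fc1cccc([CH:5]=[CH2:4])c1` carry a methyl group on the sulfur and a fluorophenyl ring on one carbon of the two-carbon chain. The step drawn here, read from left to right, is a sulfoxide syn elimination.

The left side is a single molecule, a sulfoxide. Its sulfur, S6, holds O9 through a drawn double bond and also bears the methyl group and the methylene carbon C4, and the configuration at S6 is drawn as defined. C4 is joined to C5, which carries the aromatic ring and two hydrogens, one of them named H5. The ring has its fluorine meta to C5. The right side holds two separate molecules. One is methanesulfenic acid, with a methyl group on S6, a single sulfur-oxygen bond and the former H5 on O9. The other is meta-fluorostyrene, in which C4 is the terminal methylene carbon of the vinyl group and C5 is the vinyl carbon attached to the ring. H5-O9 is the new bond on the product side. H5-C5 and C4-S6 are gone. H5 passes from C5 to O9. C5-C4 rises to a double bond. S6 on the right has two neighbours in place of three and bears no mark of configuration.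

The two levels differ in how the energy is computed, not in the structures: the geometries are those of B3LYP-D3(BJ)/def2-SVP; each reaction energy is taken between the separate, relaxed molecules of the two sides; all energies are electronic energies in the gas phase. The reaction energy of this step is 10.8 kcal/mol at B3LYP-D3(BJ)/def2-SVP, 16.4 kcal/mol at B3LYP-D3(BJ)/def2-TZVP: a shift of +5.6 kcal/mol. Within the class, over 87 counted steps, the median shift is +5.3 kcal/mol and eight of ten fall between +2.9 kcal/mol and +6.2 kcal/mol; this step is among those counted and lies inside that span. On a further step of the class, its reaction energy at B3LYP-D3(BJ)/def2-SVP plus 5.3 kcal/mol stands for the one at B3LYP-D3(BJ)/def2-TZVP, give or take 2.4 kcal/mol, that span's farthest reach from its median; the margin tells how well the one level can stand in for the other in this class, not how accurate either is. On this step: 10.8 kcal/mol plus 5.3 kcal/mol gives 16.1 kcal/mol, against 16.4 kcal/mol at B3LYP-D3(BJ)/def2-TZVP; the two values lie 0.3 kcal/mol apart, inside the margin.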